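The starting diene, `C[C@@H:3]([CH:6]=[CH2:9])[CH2:8][C:4](F)=[CH2:7]`, carries a methyl group on C3, and C3 is also bonded to the vinyl carbon C6 and to the methylene carbon C8. The vinyl group ends in the terminal carbon C9. C8 is bonded to C4, which bears the fluorine and is double-bonded to the terminal methylene carbon C7. The methyl group thus sits on a reacting atom, and the fluorine sits on another.

The reaction as drawn is `C[C@@H:3]([CH:6]=[CH2:9])[CH2:8][C:4](F)=[CH2:7]>>C/[CH:3]=[CH:6]/[CH2:9][CH2:7][C:4](F)=[CH2:8]`. C9-C7 forms and C3-C8 breaks. C6-C3 rises to a double bond, and C8-C4 rises to a double bond. C9-C6 drops to a single bond, and C4-C7 drops to a single bond. Four paths make and break these same bonds, and they go by name: the chair E-alkene path, the chair Z-alkene path, the boat E-alkene path and the boat Z-alkene path. At each saddle point the reacting atoms form a ring of six atoms, lying roughly as in the chair or the boat form of cyclohexane. The letters E and Z name the geometry of the C6-C3 double bond in the products, the E-alkene `C=C(F)CC/C=C/C` and the Z-alkene `C=C(F)CC/C=C\C`.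

The forecaster reasoned that the fluorine on C4 would shift all four barriers about equally. The forecaster reasoned that the chair would keep the two allyl halves staggered. It reasoned that the boat would suffer eclipsing and a close approach of its central carbons. The forecaster expected that both chair paths would lie well below both boat paths. The forecaster reasoned that an outward methyl on C3 would give the E-alkene in either shape. It argued that the inward methyl leading to the Z-alkene would cost a gauche-type interaction in the chair, and that in the boat it would be the worst case of all. The forecaster expected that the barriers would rise in the order chair E-alkene, chair Z-alkene, boat E-alkene, boat Z-alkene.

What follows is electronic energy at ωB97M-V/def2-TZVP on geometries from B3LYP-D3(BJ)/def2-SVP in the gas phase, with each barrier counted from the reactant at its lowest located minimum, wherever nothing else is named. For the four barriers, the blind forecast that the barriers would rise in the order the chair E-alkene path, the chair Z-alkene path, the boat E-alkene path and the boat Z-alkene path holds: in rising order of the barrier in electronic energy above the reactant at its lowest located minimum at ωB97M-V/def2-TZVP//B3LYP-D3(BJ)/def2-SVP in the gas phase: the chair E-alkene path, 38.1 kcal/mol; the chair Z-alkene path, 40.1 kcal/mol; the boat E-alkene path, 44.3 kcal/mol; the boat Z-alkene path, 46.1 kcal/mol.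

For the overall change from diene to product, in rising order of the reaction energy in electronic energy between the reactant and the product, each at its lowest located minimum at ωB97M-V/def2-TZVP//B3LYP-D3(BJ)/def2-SVP in the gas phase: the boat E-alkene path, -1.4 kcal/mol, and the chair E-alkene path, -1.4 kcal/mol, and the boat Z-alkene path, -0.7 kcal/mol, and the chair Z-alkene path, -0.7 kcal/mol, about the same. The two chair paths can now be set side by side. The chair E-alkene path is favoured over the chair Z-alkene path, of the paths computed. As for the gap between them, the barrier in electronic energy above the reactant at its lowest located minimum at ωB97M-V/def2-TZVP//B3LYP-D3(BJ)/def2-SVP in the gas phase of the chair Z-alkene path lies 2.0 kcal/mol above that of the chair E-alkene path. Comparing the two shapes on the E-alkene, the barrier in electronic energy above the reactant at its lowest located minimum at ωB97M-V/def2-TZVP//B3LYP-D3(BJ)/def2-SVP in the gas phase of the boat E-alkene path lies 6.2 kcal/mol above that of the chair E-alkene path.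

What separates the four transition states? By bond order is meant the Wiberg bond order in the IAO basis, at B3LYP-D3(BJ)/def2-SVP. The transition state is central in all four paths. Two paths of opposite shape and opposite alkene geometry give a first measure: the two forming and breaking bonds have made 49% of their change in bond order on average at the transition state of the chair E-alkene path, and the two forming and breaking bonds have made 50% of their change in bond order on average at the transition state of the boat Z-alkene path. The bonds can then be taken one at a time, beginning with the breaking bond. Along the chair paths, C3-C8 has made 51% of its change in bond order at the transition state of the chair E-alkene path, and C3-C8 has made 53% of its change in bond order at the transition state of the chair Z-alkene path. Along the boat paths, C3-C8 has made 58% of its change in bond order at the transition state of the boat E-alkene path, and C3-C8 has made 59% of its change in bond order at the transition state of the boat Z-alkene path. Turning to the forming bond, in rising order of the share of its change in bond order that C9-C7 has made at the transition state: the boat E-alkene path, 41%, and the boat Z-alkene path, 41%, about the same; the chair E-alkene path, 47%, and the chair Z-alkene path, 47%, about the same. For the two bonds side by side, at the transition state of the chair E-alkene path, C3-C8 and C9-C7 are about equally far along. On how evenly the two bonds change, in rising order of the synchronicity at the transition state: the boat Z-alkene path, 0.82, and the boat E-alkene path, 0.83, about the same; the chair Z-alkene path, 0.94, and the chair E-alkene path, 0.95, about the same.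

How does the share of its change made by C9-C7 go with the barrier across the four paths?

Among the four paths, in every pair that differs in both, the lower barrier in electronic energy above the reactant at its lowest located minimum at ωB97M-V/def2-TZVP//B3LYP-D3(BJ)/def2-SVP in the gas phase goes with the larger share of its change in bond order that C9-C7 has made at the transition state; in two further pairs the barrier differs though that share does not.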